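What do the drawn structures say on their own? One partner is `[CH-:4]=[NH2+:7]`: the carbon C4 carries a formal negative charge and one hydrogen, and it is drawn with a double bond to N7, a nitrogen with two hydrogens and a formal positive charge. The other partner is `CO/C(N)=[CH:5]/C`. Here C5 is one end of a carbon-carbon double bond; it carries a methyl group and the hydrogen H5. The neighbouring alkene carbon carries an amino group and a methoxy group. The product is `CO/C(N)=[C:5](/C)[CH2:4][NH2:7]`.

Comparing the two sides gives the list of changes. C5-H5 breaks. C4-H5 forms. C4-C5 forms. So C4 ends up between C5 and H5, and the three reacting atoms C4, C5 and H5 make up a ring of three atoms at the transition state. The double bond at C5 is drawn in the same place on both sides, with the same groups around it, except that C4 takes the place of H5.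

That leaves several things open, and a sceptic wants a number for each. Where do the three atoms stand at the reactant end of the path? Where on the path does the transition state lie? How do the three bonds compare there? How high is the barrier?

Two conventions have to be fixed. For everything that says how far a bond has come, bond orders are Wiberg bond orders in the IAO basis. For the energies, energies are given in electronic energy at B3LYP-D3(BJ)/def2-SVP in the gas phase, unless something else is named, and a barrier is counted from the complex of the two partners.

Now the reactant end, where the thing to look at is the distance from C4 to the hydrogen and to the carbon it has to reach. The calculation gives that at 2% of the stretch of the path in which the bonds change the electronic energy at B3LYP-D3(BJ)/def2-SVP in the gas phase is 9.5 kcal/mol above the complex of the two partners, with C4-H5 at 1.93 Å (bond order 0.07), C4-C5 at 2.75 Å (0.07), C5-H5 at 1.10 Å (0.87).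

The next thing to know is the shape of the path beyond this point. According to the calculation, the path has a single stage. Where, then, is its top? The calculation finds that the transition state comes at 62% of the stretch of the path in which the bonds change, and judged by how far the bond changes have come, the transition state is central.

How do the hydrogen's old and new bonds compare at that top? The computed bond orders say that at the transition state, C5-H5 and C4-H5 are about equally far along. And the new carbon-carbon bond against the old bond to hydrogen? Here at the transition state, C4-C5 is less advanced than C5-H5.

How high is the top? The calculation gives a barrier of 26.9 kcal/mol in electronic energy above the complex of the two partners at B3LYP-D3(BJ)/def2-SVP in the gas phase. With the energy taken again on the same geometry, it gives a barrier of 31.9 kcal/mol in electronic energy above the complex of the two partners at ωB97M-V/def2-TZVP//B3LYP-D3(BJ)/def2-SVP in the gas phase.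

What remains is the product end, where the question is what is left of the old bond at C5 and how the two bonds at C4 stand. The calculation gives that at 96% of the stretch of the path in which the bonds change the electronic energy at B3LYP-D3(BJ)/def2-SVP in the gas phase is -16.8 kcal/mol above the complex of the two partners, with C4-H5 at 1.10 Å (bond order 0.96), C4-C5 at 1.98 Å (0.81), C5-H5 at 2.30 Å (0.00).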